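Two bonds have to be made and one has to be given up when `[CH2:5]=[CH:8][CH2:4][B:6]1OCCO1` meets `[CH2:3]=[O:7]`. C5-C3 forms between the terminal alkene carbon and the carbonyl carbon, B6-O7 forms between boron and the carbonyl oxygen, and C4-B6 breaks. Within the allyl unit the double bond changes place: C8-C4 rises to a double bond, while C5-C8 drops to a single bond. O7-C3 drops to a single bond as well. The labelled reaction is `C1CO[B:6]([CH2:4][CH:8]=[CH2:5])O1.[CH2:3]=[O:7]>>C1CO[B:6]([O:7][CH2:3][CH2:5][CH:8]=[CH2:4])O1`, and its product is `C=CCCOB1OCCO1`. At the transition state the reacting atoms form a ring of six atoms, and the calculation describes its shape as a boat.

How high does this one saddle point lie? From which starting point is the height counted, and how does the figure depend on the level of theory and on the medium?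

A convention is needed before any energy is quoted: unless something else is named, an energy here is an electronic energy at ωB97M-V/def2-TZVP on geometries from B3LYP-D3(BJ)/def2-SVP in the gas phase, and a barrier is counted from the separated molecules. On that footing the calculation gives a barrier of 9.2 kcal/mol in electronic energy above the separated molecules at ωB97M-V/def2-TZVP//B3LYP-D3(BJ)/def2-SVP in the gas phase.

There is a second starting point for the count. For the same saddle point the computed figure is then a barrier of 15.2 kcal/mol in electronic energy above the complex of the two partners at ωB97M-V/def2-TZVP//B3LYP-D3(BJ)/def2-SVP in the gas phase. How the two zeros lie to each other is available as well: counted from the complex of the two partners the barrier in electronic energy at B3LYP-D3(BJ)/def2-SVP in the gas phase is 8.7 kcal/mol higher than counted from the separated molecules. One caution: in a basis of this size each partner borrows the other's basis functions once the two are close, which lowers the complex and the transition state by a few kcal/mol against the separated molecules (basis-set superposition).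

The level of theory is the next variable. Side by side, keeping the structures of the saddle point and of the minima on both sides as B3LYP-D3(BJ)/def2-SVP gave them, the barrier in electronic energy above the separated molecules in the gas phase is 3.7 kcal/mol at B3LYP-D3(BJ)/def2-SVP, 6.6 kcal/mol at M06-2X/def2-TZVP, 0.8 kcal/mol at PBE0-D3(BJ)/def2-SVP and 9.2 kcal/mol at ωB97M-V/def2-TZVP. Two of the shifts are worth stating against the geometry's own level. Set against B3LYP-D3(BJ)/def2-SVP, M06-2X/def2-TZVP//B3LYP-D3(BJ)/def2-SVP raises the barrier, counted from the separated molecules, by 3.0 kcal/mol, both in electronic energy in the gas phase. Set against B3LYP-D3(BJ)/def2-SVP, PBE0-D3(BJ)/def2-SVP//B3LYP-D3(BJ)/def2-SVP lowers the barrier, counted from the separated molecules, by 2.9 kcal/mol, both in electronic energy in the gas phase.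

The medium comes at the end, with two continuum descriptions for each of two solvents. For toluene, going from the gas phase to a conductor-like polarizable continuum model of toluene at B3LYP-D3(BJ)/def2-SVP, in electronic energy, moves the barrier, counted from the separated molecules, by 0.4 kcal/mol, which counts as about the same. Going from the gas phase to the SMD (solvation model based on density) continuum model of toluene at B3LYP-D3(BJ)/def2-SVP, in electronic energy, moves the barrier, counted from the separated molecules, by 0.1 kcal/mol, which counts as about the same. For acetonitrile, going from the gas phase to a conductor-like polarizable continuum model of acetonitrile at B3LYP-D3(BJ)/def2-SVP, in electronic energy, moves the barrier, counted from the separated molecules, by 0.7 kcal/mol, which counts as about the same. Going from the gas phase to the SMD (solvation model based on density) continuum model of acetonitrile at B3LYP-D3(BJ)/def2-SVP, in electronic energy, moves the barrier, counted from the separated molecules, by 0.0 kcal/mol, which counts as about the same.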